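Which bonds have to be made and broken in `COC(OC)[C:1]1([Se@@:3](C)=[O:8])CC[CH2:5]1>>COC(OC)[C:1]1=[CH:5]CC1.C[Se:3][OH:8]`? You need to form H5-O8, and you need to break H5-C5 and C1-Se3. As drawn, from left to right, this step is a selenoxide syn elimination. What is the reactant? Look at `COC(OC)[C:1]1([Se@@:3](C)=[O:8])CC[CH2:5]1`: a cyclobutane ring of C1, C5 and two methylene carbons. C1 bears two substituents: Se3 and a dimethoxymethyl group, whose central carbon holds both methoxy groups. What does Se3 carry? A methyl group and O8, the oxygen of the selenoxide, and Se3 is drawn as a stereocentre. Where is H5? On C5, the ring neighbour of C1, and C5 carries a second hydrogen beside it. What comes out? Two molecules. In `COC(OC)[C:1]1=[CH:5]CC1`, a cyclobutene, C5-C1 rises to a double bond, with the dimethoxymethyl group on C1 and a single hydrogen on C5. In `C[Se:3][OH:8]`, Se3-O8 drops to a single bond; Se3 bears the methyl group and O8, and O8 bears the former H5. On geometries from B3LYP-D3(BJ)/def2-SVP throughout: electronic energies in the gas phase, with barriers from the reactant at its lowest located minimum. +4.2 kcal/mol: by so much this step's barrier moves from B3LYP-D3(BJ)/def2-SVP, 19.5 kcal/mol, to B3LYP-D3(BJ)/def2-TZVP, 23.7 kcal/mol. The moves of 151 steps computed alike in its class have the median +2.6 kcal/mol; eight of ten moves range from +1.6 kcal/mol to +3.2 kcal/mol: this step lies over the upper end of that span. Add the class's median to a barrier at B3LYP-D3(BJ)/def2-SVP: in eight of ten or more of these steps the sum lay within 1.0 kcal/mol of the barrier at B3LYP-D3(BJ)/def2-TZVP; on a next step of the class allow for as much. This step's own barriers, 19.5 kcal/mol at B3LYP-D3(BJ)/def2-SVP and 23.7 kcal/mol at B3LYP-D3(BJ)/def2-TZVP, differ by 4.2 kcal/mol; the sum with the median is 22.1 kcal/mol, 1.6 kcal/mol the distance left: outside the allowance. This step belongs to the 151 steps counted.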